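`c1ccc([N-:3][N+:5]#[CH:8])cc1.CO[C:9]#[CH:7]>>CO[c:9]1[n:3](-c2ccccc2)[n:5][cH:8][cH:7]1`

`c1ccc([N-:3][N+:5]#[CH:8])cc1.C[C:9]#[CH:7]>>C[c:9]1[n:3](-c2ccccc2)[n:5][cH:8][cH:7]1`

One class holds both reactions shown: taken from left to right as drawn, either one is a 1,3-dipolar cycloaddition of a nitrile imine to an alkyne.

In the methoxy member and the methyl member alike, the left-hand side holds the same partner, `[CH:8]#[N+:5][N-:3]c1ccccc1`: a phenyl ring sits on N3, N3 carries a minus charge, N5 a plus charge, and N5 is triple-bonded to C8, which bears a hydrogen. The other partner on the left-hand side of each reaction is an alkyne, with C7 triple-bonded to C9 and a hydrogen on C7. On the right-hand side of each reaction stands one molecule, with a ring of five atoms in the sequence N3, N5, C8, C7, C9. The right-hand side has two bonds that the left-hand side lacks: C8-C7 and N3-C9. Gone are the triple bonds C8-N5 and C7-C9, and the charges on N3 and N5; those atom pairs remain joined, now by ring bonds. The one group changed is the substituent on C9: the methoxy member carries a methoxy group, joined through its oxygen, and the methyl member a methyl group, joined through its carbon. On both sides that group sits directly on C9, an atom whose bonds change, and on the right-hand side C9 is the ring carbon next to N3, which holds the phenyl ring.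

Gas phase and electronic energy are common to the four reaction energies; the structures of reactants and products were optimised once, at B3LYP-D3(BJ)/def2-SVP, and both levels use them; which member has the lower, that is the more negative, reaction energy is said only for differences above 1.0 kcal/mol; for both members the reaction energy is taken between the separate, relaxed molecules of the two sides, right-hand side less left-hand side.

The reaction energies at B3LYP-D3(BJ)/def2-SVP are -114.9 kcal/mol (the methoxy member) and -106.1 kcal/mol (the methyl member), so that the methoxy member lies 8.8 kcal/mol lower.

The methoxy member's reaction energy at B3LYP-D3(BJ)/def2-TZVP amounts to -106.7 kcal/mol, the methyl member's to -98.7 kcal/mol; the difference comes to 8.0 kcal/mol, and the lower value belongs to the methoxy member.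

The methyl member's reaction energy less the methoxy member's equals the energy of an exchange on paper, in which the methyl member's reaction runs forwards and the methoxy member's backwards.

From B3LYP-D3(BJ)/def2-SVP to B3LYP-D3(BJ)/def2-TZVP, +8.2 kcal/mol is the shift of the methoxy member's reaction energy and +7.4 kcal/mol that of the methyl member's; the difference was +8.8 kcal/mol and becomes +8.0 kcal/mol: a change of 0.8 kcal/mol.

From 199 reactions of this class 190 pairs were formed and counted: by size, reaction energies shift by 8.5 kcal/mol in the median and differences change by 0.5 kcal/mol; eight in ten differences change by no more than 0.8 kcal/mol; 136 pairs can be ranked at B3LYP-D3(BJ)/def2-SVP, and at B3LYP-D3(BJ)/def2-TZVP the ranking is unchanged in 128, reversed in none and lost, as too close, in 8; this pair was itself counted for the class.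

On a further pair from this class, the difference at B3LYP-D3(BJ)/def2-TZVP can be put equal to the one at B3LYP-D3(BJ)/def2-SVP, a rule that is off by 0.8 kcal/mol or less eight times out of ten; of the 136 ranked pairs the ranking survives in 128; for a single reaction energy the median shift is 8.5 kcal/mol: at least twice a difference's 0.5 kcal/mol; what is measured is the change of level, not the error of either level.

Carried over unchanged, this pair's difference would be off by 0.8 kcal/mol, within the 0.8 kcal/mol allowed; the ranking is the same both times: the methoxy member lies lower at B3LYP-D3(BJ)/def2-SVP and at B3LYP-D3(BJ)/def2-TZVP.

How often such an estimate holds was counted on some computed cases of the class; for further cases it may hold less often.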